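`C[CH2:8][CH:7](O)[CH:5](C)[CH:6]=O`

Four atoms make up the ring I have to watch at the saddle point: C5, C6, C7 and C8. Let me place them in the starting molecule, `C[CH2:8][CH:7](O)[CH:5](C)[CH:6]=O`. C7 carries the hydroxyl group. It is bonded to C8, the methylene carbon of the ethyl group, and to C5. C5 carries a methyl group and is bonded to C6, the aldehyde carbon. That gives a chain running C8, C7, C5, C6.

Now the products. One is `C/[CH:5]=[CH:7]/O`, which keeps C5 and C7. The other is `C[CH2:8][CH:6]=O`, which holds C8 and C6. I read off the changes. C7-C8 breaks. C5-C6 breaks. C8-C6 forms. C7-C5 rises to a double bond. The two ends of the chain join, the middle pair stays behind as the enol, and the ethyl group now sits on the aldehyde carbon. Two carbon-carbon bonds are given up and one is made, all within that ring of four reacting atoms at the saddle point.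

Now I need energies, and I fix the convention before any of them: the level is B3LYP-D3(BJ)/def2-SVP in the gas phase and the energies are given in electronic energy, unless something else is named; a barrier is counted from the minimum at the reactant end of the path. The saddle point and the minima on both sides were optimised at this level, and every other level is a single point on those structures.

How high is the barrier at each level, and how much does the choice of level matter for this one saddle point? I start with the whole set: keeping the structures of the saddle point and of the minima on both sides as B3LYP-D3(BJ)/def2-SVP gave them, the barrier in electronic energy above the minimum at the reactant end of the path in the gas phase is 76.5 kcal/mol at B3LYP-D3(BJ)/def2-SVP, 76.7 kcal/mol at B3LYP/def2-SVP, 80.6 kcal/mol at M06-2X/def2-TZVP and 81.2 kcal/mol at ωB97M-V/def2-TZVP.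

What does the dispersion term do by itself? The calculation answers that directly: at B3LYP-D3(BJ)/def2-SVP, in electronic energy, the D3(BJ) dispersion term moves the barrier, counted from the minimum at the reactant end of the path, by 0.2 kcal/mol, which counts as about the same.

Two levels with another basis set remain. For the one, set against B3LYP-D3(BJ)/def2-SVP, M06-2X/def2-TZVP//B3LYP-D3(BJ)/def2-SVP raises the barrier, counted from the minimum at the reactant end of the path, by 4.1 kcal/mol, both in electronic energy in the gas phase. For the other, set against B3LYP-D3(BJ)/def2-SVP, ωB97M-V/def2-TZVP//B3LYP-D3(BJ)/def2-SVP raises the barrier, counted from the minimum at the reactant end of the path, by 4.7 kcal/mol, both in electronic energy in the gas phase.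

Where does the product side lie? The geometry's own level gives a 12.9 kcal/mol reaction energy in electronic energy between the minima at the two ends of the path at B3LYP-D3(BJ)/def2-SVP in the gas phase. With the dispersion term left out I find a 10.6 kcal/mol reaction energy in electronic energy between the minima at the two ends of the path at B3LYP/def2-SVP//B3LYP-D3(BJ)/def2-SVP in the gas phase. Then comes a 14.9 kcal/mol reaction energy in electronic energy between the minima at the two ends of the path at M06-2X/def2-TZVP//B3LYP-D3(BJ)/def2-SVP in the gas phase. The remaining single points yield a 15.2 kcal/mol reaction energy in electronic energy between the minima at the two ends of the path at ωB97M-V/def2-TZVP//B3LYP-D3(BJ)/def2-SVP in the gas phase.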